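How high is the barrier of this step, and what does "the barrier" mean when one saddle point can be quoted as several numbers?

Start with the drawing: `CC(=O)[N-:7]/[N+:5](C)=[N:6]/C.C[C:8]#[C:4]c1ncco1>>CC(=O)[N:7]1[N:5](C)[N:6](C)[C:8](C)=[C:4]1c1ncco1`. N7 carries the acetyl group and a formal negative charge, N5 carries a methyl group and the formal positive charge, and N6 carries a methyl group. On the other partner, C4 bears the oxazole ring and C8 bears a methyl group. N6-C8 and N7-C4 are the two new bonds, and they close a ring of five atoms. N6-N5 drops to a single bond, and C8-C4 drops to a double bond.

The step drawn here, read from left to right, is a 1,3-dipolar cycloaddition of an azimine to an alkyne.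

From the structures alone one would expect azimines to be reactive dipoles, with little stabilization in the nitrogen framework to lose. The forecaster reasoned that the acetyl group on N7 would spread the negative charge into the carbonyl and raise the barrier. The forecaster thought the oxazole ring on C4 would help the orbital interaction. The forecaster reasoned that trading one pi bond of the alkyne and the pi system of the dipole for two new sigma bonds should release energy. The forecaster argued that the two nitrogen-nitrogen single bonds of the product should hold that gain back.

Now we need a convention: unless something else is named, an energy here is an electronic energy at ωB97M-V/def2-TZVP on geometries from B3LYP-D3(BJ)/def2-SVP in the gas phase, and a barrier is counted from the complex of the two partners. On that footing the calculation gives this step a barrier of 22.5 kcal/mol in electronic energy above the complex of the two partners at ωB97M-V/def2-TZVP//B3LYP-D3(BJ)/def2-SVP in the gas phase. The blind forecast of 19.0 kcal/mol for the barrier in electronic energy above the complex of the two partners at ωB97M-V/def2-TZVP//B3LYP-D3(BJ)/def2-SVP in the gas phase came out 3.5 kcal/mol too low.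

Keep the saddle point and change the kind of energy. Bringing in the vibrations, the calculation arrives at a barrier of 23.3 kcal/mol in electronic energy with zero-point energy above the complex of the two partners at ωB97M-V/def2-TZVP//B3LYP-D3(BJ)/def2-SVP in the gas phase. Next comes a barrier of 21.9 kcal/mol in enthalpy above the complex of the two partners at ωB97M-V/def2-TZVP//B3LYP-D3(BJ)/def2-SVP in the gas phase. Then free energy enters, with a barrier of 27.7 kcal/mol in free energy (harmonic, 1 atm) above the complex of the two partners at ωB97M-V/def2-TZVP//B3LYP-D3(BJ)/def2-SVP in the gas phase. Going from electronic energy to free energy (harmonic, 1 atm) at B3LYP-D3(BJ)/def2-SVP in the gas phase raises the barrier, counted from the complex of the two partners, by 5.2 kcal/mol.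

The treatment of low modes after Grimme places each vibration's entropy between that of a harmonic oscillator and that of a free rotor, closer to the rotor the softer the vibration, and it leaves zero-point energy and enthalpy harmonic. With that treatment the step has a barrier of 25.6 kcal/mol in free energy (low modes after Grimme, 1 atm) above the complex of the two partners at ωB97M-V/def2-TZVP//B3LYP-D3(BJ)/def2-SVP in the gas phase. Going from electronic energy to free energy (low modes after Grimme, 1 atm) at B3LYP-D3(BJ)/def2-SVP in the gas phase raises the barrier, counted from the complex of the two partners, by 3.1 kcal/mol.

The standard state is the remaining choice. The harmonic route then gives a barrier of 27.7 kcal/mol in free energy (harmonic, 1 M) above the complex of the two partners at ωB97M-V/def2-TZVP//B3LYP-D3(BJ)/def2-SVP in the gas phase. The route through Grimme's treatment gives a barrier of 25.6 kcal/mol in free energy (low modes after Grimme, 1 M) above the complex of the two partners at ωB97M-V/def2-TZVP//B3LYP-D3(BJ)/def2-SVP in the gas phase.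

Now hold the geometries still and change the method. With the saddle point and the minima on both sides kept as optimised at B3LYP-D3(BJ)/def2-SVP, the barrier in electronic energy above the complex of the two partners in the gas phase comes to 19.4 kcal/mol at B3LYP-D3(BJ)/def2-SVP, 18.7 kcal/mol at B3LYP-D3(BJ)/6-31G(d), 19.5 kcal/mol at PBE0-D3(BJ)/def2-TZVP, 21.8 kcal/mol at ωB97X-D/def2-SVP and 22.5 kcal/mol at ωB97M-V/def2-TZVP. With the functional kept, going from B3LYP-D3(BJ)/def2-SVP to B3LYP-D3(BJ)/6-31G(d)//B3LYP-D3(BJ)/def2-SVP, in electronic energy in the gas phase, moves the barrier, counted from the complex of the two partners, by 0.7 kcal/mol, which counts as about the same. With functional and basis both changed, going from B3LYP-D3(BJ)/def2-SVP to PBE0-D3(BJ)/def2-TZVP//B3LYP-D3(BJ)/def2-SVP, in electronic energy in the gas phase, moves the barrier, counted from the complex of the two partners, by 0.2 kcal/mol, which counts as about the same. With the basis kept, going from B3LYP-D3(BJ)/def2-SVP to ωB97X-D/def2-SVP//B3LYP-D3(BJ)/def2-SVP, in electronic energy in the gas phase, raises the barrier, counted from the complex of the two partners, by 2.4 kcal/mol.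

That leaves where the step leads. The path ends with a reaction energy in electronic energy between the minima at the two ends of the path at ωB97M-V/def2-TZVP//B3LYP-D3(BJ)/def2-SVP in the gas phase that comes to -53.7 kcal/mol. The calculation also has a reaction energy in electronic energy between the minima at the two ends of the path at B3LYP-D3(BJ)/def2-SVP in the gas phase that comes to -52.1 kcal/mol. The blind forecast of -42.0 kcal/mol for the reaction energy in electronic energy between the minima at the two ends of the path at ωB97M-V/def2-TZVP//B3LYP-D3(BJ)/def2-SVP in the gas phase came out 11.7 kcal/mol too high.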